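One look at `C1COC(/[N:2]=[CH:3]/[CH:9]=[CH:6]\[O:1][SiH3:5])O1>>C1COC([N:2]([SiH3:5])/[CH:3]=[CH:9]\[CH:6]=[O:1])O1` and the first thought goes to the silyl group. The step drawn here, read from left to right, is a 1,5-shift of a silyl group from oxygen to nitrogen. On the left Si5 stands on O1, and on the right it stands on N2. N2-Si5 forms and O1-Si5 breaks. The carbons C3, C9 and C6 link the two heteroatoms, and the double bonds shift along that chain as drawn. C3-C9 rises to a double bond and C6-O1 rises to a double bond, while N2-C3 drops to a single bond and C9-C6 drops to a single bond. N2 also carries a ring carbon that bears two oxygens.

From these structures the forecaster pictured a cyclic transition state with silicon bound to O1 and N2 at once. The forecaster reasoned that silicon would tolerate this expansion readily. The two oxygens on the ring carbon should make N2 a somewhat poorer nucleophile, and that should add a little to the barrier. The small silyl group should help. The forecaster judged that these effects would fix one figure for the barrier. The forecaster reasoned that both partial bonds would be stretched by a similar fraction over their final values. The oxygen contact should be slightly the shorter of the two because that bond was thought to be intrinsically shorter. The forecaster concluded that the bridging silicon would leave the transition state in the central region.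

Now to the calculation, one item at a time. How long is the bond to oxygen on the way to the saddle point? The silyl group sets out with an O1-Si5 distance of 1.73 Å at the reactant end of the path. The optimised saddle structure has an O1-Si5 distance of 1.87 Å at the transition state. The forecast of 1.98 Å for O1-Si5 is 0.11 Å longer than the calculated value and counts as a hit.

On the nitrogen side, the finished bond stands at an N2-Si5 distance of 1.82 Å at the product end of the path. The saddle structure shows an N2-Si5 distance of 1.94 Å at the transition state. The forecast of 2.10 Å for N2-Si5 is 0.16 Å longer than the calculated value.

How high is the pass between the two ends? The level is ωB97M-V/def2-TZVP//B3LYP-D3(BJ)/def2-SVP in the gas phase and the energies are given in electronic energy, unless something else is named; a barrier is counted from the minimum at the reactant end of the path. Across the whole step the calculation has a reaction energy in electronic energy between the minima at the two ends of the path at ωB97M-V/def2-TZVP//B3LYP-D3(BJ)/def2-SVP in the gas phase that comes to 0.1 kcal/mol. Keeping the structures of the saddle point and of the minima on both sides as B3LYP-D3(BJ)/def2-SVP gave them, the barrier in electronic energy above the minimum at the reactant end of the path in the gas phase is 18.7 kcal/mol at B3LYP-D3(BJ)/def2-SVP, 18.3 kcal/mol at B3LYP-D3(BJ)/6-31G(d), 19.3 kcal/mol at M06-2X/6-31G(d), 19.0 kcal/mol at ωB97X-D/def2-TZVP and 18.8 kcal/mol at ωB97M-V/def2-TZVP. The blind forecast of 21.0 kcal/mol for the barrier in electronic energy above the minimum at the reactant end of the path at ωB97M-V/def2-TZVP//B3LYP-D3(BJ)/def2-SVP in the gas phase lies 2.2 kcal/mol over the calculated value.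

What does the saddle point look like from the inside? By bond order is meant the Wiberg bond order in the IAO basis, by charge the IAO charge, at B3LYP-D3(BJ)/def2-SVP. The two bonds to silicon stand there as N2-Si5 with a bond order of 0.55 at the transition state and O1-Si5 with a bond order of 0.49. Inside the carbon chain the same structure shows C3-C9 with a bond order of 1.31 and C9-C6 with a bond order of 1.43. The two ends of the chain show N2-C3 with a bond order of 1.55 and C6-O1 with a bond order of 1.40. The charges on the moving group and on the atom it leaves come next. Si5 carries 0.85 e on Si5 at the reactant end of the path, then 0.85 e on Si5 at the transition state. O1 carries -0.52 e on O1 at the reactant end of the path, then -0.46 e on O1 at the transition state.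

How far have the two bonds to silicon come? N2-Si5 has made 63% of its change in bond order, and O1-Si5 has made 34% of its change in bond order. At the transition state, O1-Si5 is less advanced than N2-Si5. The path runs in one stage. On average the two forming and breaking bonds stand at 48% of their change in bond order at the transition state. The blind forecast that the transition state would be central holds: this is a central transition state.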